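`CC(C)N1C(=O)[CH:10]=[CH:9]C1=O.C[C:4](=[O:3])[O:2][OH:5]`

Let me start with the drawing. C9 and C10 are the two alkene carbons of a five-membered ring, and each of them has a ring carbonyl carbon next to it. The ring nitrogen sits between those two carbonyl carbons and bears an isopropyl group. On the other molecule, O5 carries H5 and is bonded to O2. O2 sits on C4, which also holds the carbonyl oxygen O3 and a methyl group.

I write the step out: `CC(C)N1C(=O)[CH:10]=[CH:9]C1=O.C[C:4](=[O:3])[O:2][OH:5]>>CC(C)N1C(=O)[C@H:10]2[C@@H:9](C1=O)[O:5]2.C[C:4]([OH:3])=[O:2]`.

As drawn, from left to right, this step is an epoxidation of an alkene by a peracid (the Prilezhaev reaction).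

Now I read the changes off both sides. C10-O5 forms. C9-O5 forms. O5-O2 breaks. O5-H5 breaks, and H5-O3 forms. C10-C9 drops to a single bond. O2-C4 rises to a double bond, and C4-O3 drops to a single bond.

I fix the geometries next: the saddle point and the minima on both sides were optimised at B3LYP-D3(BJ)/def2-SVP in gas phase, and every other level is a single point on those geometries. How high is the barrier at the geometry's own level? What does each other level give for this same saddle point? How far does each number lie from the first one?

Energies are given in electronic energy at B3LYP-D3(BJ)/def2-SVP in the gas phase and a barrier is counted from the separated molecules, unless something else is named. The calculation finds a 17.2 kcal/mol barrier at B3LYP-D3(BJ)/def2-SVP in the gas phase, in electronic energy, above the separated molecules. I keep the dispersion term and change the basis set, and I get a 16.8 kcal/mol barrier at B3LYP-D3(BJ)/6-31G(d)//B3LYP-D3(BJ)/def2-SVP in the gas phase, in electronic energy, above the separated molecules. Removing the dispersion term leaves a 21.3 kcal/mol barrier at B3LYP/def2-SVP//B3LYP-D3(BJ)/def2-SVP in the gas phase, in electronic energy, above the separated molecules. With that term gone from the other basis set, I have a 20.9 kcal/mol barrier at B3LYP/6-31G(d)//B3LYP-D3(BJ)/def2-SVP in the gas phase, in electronic energy, above the separated molecules. A different functional brings a 27.5 kcal/mol barrier at ωB97X-D/def2-SVP//B3LYP-D3(BJ)/def2-SVP in the gas phase, in electronic energy, above the separated molecules. The remaining level differs in both functional and basis set, and it comes with a 31.7 kcal/mol barrier at M06-2X/6-311+G(d,p)//B3LYP-D3(BJ)/def2-SVP in the gas phase, in electronic energy, above the separated molecules.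

Now the reaction energies, in the same order of levels. The geometry's own level brings a reaction energy of -40.7 kcal/mol at B3LYP-D3(BJ)/def2-SVP in the gas phase, in electronic energy, between the separate, relaxed molecules of the two sides. The change of basis set brings a reaction energy of -39.1 kcal/mol at B3LYP-D3(BJ)/6-31G(d)//B3LYP-D3(BJ)/def2-SVP in the gas phase, in electronic energy, between the separate, relaxed molecules of the two sides. Removing the dispersion term leaves a reaction energy of -40.6 kcal/mol at B3LYP/def2-SVP//B3LYP-D3(BJ)/def2-SVP in the gas phase, in electronic energy, between the separate, relaxed molecules of the two sides, and the other basis set then has a reaction energy of -39.0 kcal/mol at B3LYP/6-31G(d)//B3LYP-D3(BJ)/def2-SVP in the gas phase, in electronic energy, between the separate, relaxed molecules of the two sides. The two remaining levels carry a reaction energy of -46.5 kcal/mol at ωB97X-D/def2-SVP//B3LYP-D3(BJ)/def2-SVP in the gas phase, in electronic energy, between the separate, relaxed molecules of the two sides and a reaction energy of -48.4 kcal/mol at M06-2X/6-311+G(d,p)//B3LYP-D3(BJ)/def2-SVP in the gas phase, in electronic energy, between the separate, relaxed molecules of the two sides.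

Next I set each barrier against the geometry's own level. I start with the basis set: going from B3LYP-D3(BJ)/def2-SVP to B3LYP-D3(BJ)/6-31G(d)//B3LYP-D3(BJ)/def2-SVP, in electronic energy in the gas phase, moves the barrier, counted from the separated molecules, by 0.4 kcal/mol: the two values count as about the same. Then the dispersion term: at B3LYP-D3(BJ)/def2-SVP, in electronic energy, the D3(BJ) dispersion term lowers the barrier, counted from the separated molecules, by 4.1 kcal/mol. Both changes at once come next: going from B3LYP-D3(BJ)/def2-SVP to B3LYP/6-31G(d)//B3LYP-D3(BJ)/def2-SVP, in electronic energy in the gas phase, raises the barrier, counted from the separated molecules, by 3.7 kcal/mol. Then the different functional: going from B3LYP-D3(BJ)/def2-SVP to ωB97X-D/def2-SVP//B3LYP-D3(BJ)/def2-SVP, in electronic energy in the gas phase, raises the barrier, counted from the separated molecules, by 10.3 kcal/mol. I end on the level that differs in both functional and basis set: going from B3LYP-D3(BJ)/def2-SVP to M06-2X/6-311+G(d,p)//B3LYP-D3(BJ)/def2-SVP, in electronic energy in the gas phase, raises the barrier, counted from the separated molecules, by 14.5 kcal/mol. Outside that comparison, ωB97M-V/def2-TZVP, which benchmarks usually find more accurate, gives this step a barrier of 29.3 kcal/mol on the same geometries. ωB97M-V/def2-TZVP also gives this step a reaction energy of -43.7 kcal/mol, though there it is not clearly the better level.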